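`CO[c:6]1[cH:3][cH:8]o[cH:9]1.CNC(=O)[CH:7]=[CH2:1]`

Six atoms make up the ring in which the bonds change at the saddle point: C8, C3, C6 and C9 of the furan `CO[c:6]1[cH:3][cH:8]o[cH:9]1`, and C1 and C7 of the acrylamide `CNC(=O)[CH:7]=[CH2:1]`. C8 and C9 are the two ring carbons next to the furan oxygen. C6 carries the methoxy group. C7 carries the amide group, and C1 is the methylene end.

What has to happen on the way to `CNC(=O)[C@@H:7]1[C@H:9]2O[C@H:8]([CH:3]=[C:6]2OC)[CH2:1]1`? C8-C1 forms and C9-C7 forms. C8-C3 drops to a single bond, C6-C9 drops to a single bond, and C1-C7 drops to a single bond. C3-C6 rises to a double bond. The furan oxygen stays bonded to C8 and C9 and becomes a bridge across the new carbon ring of the product.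

In which shape do the two molecules meet? The optimised saddle point is endo, with the acrylamide s-cis.

Where do the structures come from? The saddle point and the minima on both sides were optimised at B3LYP-D3(BJ)/def2-SVP in the gas phase, and the other levels are single points on those structures. For the energies, the level is B3LYP-D3(BJ)/def2-SVP in the gas phase and the energies are given in electronic energy, unless something else is named; a barrier is counted from the separated molecules.

How high is the barrier at each level? In this calculation, with the saddle point and the minima on both sides kept as optimised at B3LYP-D3(BJ)/def2-SVP, the barrier in electronic energy above the separated molecules in the gas phase comes to 9.0 kcal/mol at B3LYP-D3(BJ)/def2-SVP, 19.3 kcal/mol at B3LYP/def2-SVP and 8.7 kcal/mol at B3LYP-D3(BJ)/6-31G(d).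

What does the reaction give back at the geometry's own level? The result is a reaction energy of -17.7 kcal/mol in electronic energy between the separate, relaxed molecules of the two sides at B3LYP-D3(BJ)/def2-SVP in the gas phase. With the dispersion term left out, the single points give a reaction energy of -8.5 kcal/mol in electronic energy between the separate, relaxed molecules of the two sides at B3LYP/def2-SVP//B3LYP-D3(BJ)/def2-SVP in the gas phase. With the other basis set, the answer is a reaction energy of -19.5 kcal/mol in electronic energy between the separate, relaxed molecules of the two sides at B3LYP-D3(BJ)/6-31G(d)//B3LYP-D3(BJ)/def2-SVP in the gas phase.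

How do the barriers stand against the geometry's own level? For the level that lacks the dispersion term, going from B3LYP-D3(BJ)/def2-SVP to B3LYP/def2-SVP//B3LYP-D3(BJ)/def2-SVP, in electronic energy in the gas phase, raises the barrier, counted from the separated molecules, by 10.3 kcal/mol. For the level with the other basis set, going from B3LYP-D3(BJ)/def2-SVP to B3LYP-D3(BJ)/6-31G(d)//B3LYP-D3(BJ)/def2-SVP, in electronic energy in the gas phase, moves the barrier, counted from the separated molecules, by 0.3 kcal/mol, which counts as about the same.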